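In `c1ccc(O[C:5]([CH:8]=[C:6]=[O:2])=[O:7])cc1.FC(F)[CH:4]=[O:1]>>FC(F)[C@H:4]1[O:7][C:5](Oc2ccccc2)=[CH:8][C:6](=[O:2])[O:1]1`, two bonds have to be made, O7-C4 and C6-O1, and none has to be broken outright. What gives way is bond order. O7-C5 drops to a single bond, C8-C6 drops to a single bond, and C4-O1 drops to a single bond. C5-C8 rises to a double bond.

The ketene `[O:2]=[C:6]=[CH:8][C:5](=[O:7])Oc1ccccc1` holds a chain of four atoms: O7, C5, C8 and C6. O7 is doubly bonded to C5, and C8 is doubly bonded to C6. C6 carries a second double bond, to O2, and C8 carries the one hydrogen of the chain. C5 bears the phenoxy group besides O7 and C8. The aldehyde `[O:1]=[CH:4]C(F)F` brings two atoms, C4 and O1, joined by a double bond, and C4 also bears a hydrogen and the difluoromethyl group.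

Now count the ring. A walk from C4 through O7, C5, C8, C6 and O1 returns to C4, so the product `[O:2]=[C:6]1[CH:8]=[C:5](Oc2ccccc2)[O:7][C@H:4](C(F)F)[O:1]1` holds a six-membered ring, with four atoms from the ketene and two from the aldehyde. Three double bonds run through these six atoms in the reactants as drawn, and one, C5-C8, stands in the ring of the product. O2 stays outside the ring as a carbonyl oxygen on C6, and O1 links C6 to C4. O7 is now a ring oxygen between C5 and C4. The phenoxy group stays on C5, and C8 and C4 each keep their hydrogen, so no hydrogen moves. C4 ends with four different groups, namely hydrogen, the difluoromethyl group, O7 and O1, and the product is drawn with one configuration at that carbon.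

How high is the barrier of this step?

Energies are electronic, at B3LYP-D3(BJ)/def2-SVP; the barrier is counted from the complex of the two partners; each number in a solvent rests on single points at the gas-phase geometries and is set against the gas phase; 0.5 kcal/mol or less counts as about the same. The calculation finds a barrier of 9.2 kcal/mol in the gas phase for this step. Acetonitrile raises the barrier by 0.1 kcal/mol in the conductor-like model and lowers it by 0.2 kcal/mol in SMD: both count as about the same as in the gas phase. Toluene raises the barrier by 0.1 kcal/mol in the conductor-like model and leaves it unchanged to the tenth of a kcal/mol in SMD: both count as about the same as in the gas phase. Between the two solvents in the conductor-like model the barrier differs by 0.0 kcal/mol, which counts as about the same. The charges are IAO charges. The labelled atoms are, as drawn, C4 and O1 of the aldehyde group, C5 and O7 of the ester carbonyl, C8 and C6 of the ketene, and O2 on C6; at them O7-C4 and C6-O1 form, O7-C5, C8-C6 and C4-O1 each drop to a single bond, and C5-C8 rises to a double bond. At the transition state the labelled atoms bear about as much charge, signs aside, as at the reactant end of the path. Of every 100 steps computed alike whose labelled atoms bear about as much charge, signs aside, at the transition state, acetonitrile in the conductor-like model lowers the barrier in 46, leaves it about the same in 36 and raises it in 18: this step is one of the 36 with about the same barrier; in SMD acetonitrile leaves this step's barrier about the same.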